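In `C[C:5]1=[CH:7][CH:3]=[CH:9]C1.c1coc(C[CH:4]=[O:2])n1>>C[C@:5]12C[C@H:9]([CH:3]=[CH:7]1)[C@@H:4](Cc1ncco1)[O:2]2` you have two new bonds to make, C9-C4 and C5-O2. C4 is the aldehyde carbon and O2 its oxygen, and a methylene arm links C4 to a five-membered ring with oxygen and nitrogen in it. C5 and C9 are the two ends of the diene, and C5 carries the methyl group. Meanwhile C4-O2 drops to a single bond, C7-C5 and C9-C3 each drop to a single bond, and C3-C7 rises to a double bond. In the calculation the reacting atoms form a ring of six atoms at the transition state, exo in shape. The step drawn here, read from left to right, is a hetero-Diels-Alder reaction of a diene with a heterodienophile.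

How high is this step, then? And when you say "the barrier", which number do you mean? One saddle point can carry several, all of them correct.

Before any number, here the level is ωB97M-V/def2-TZVP//B3LYP-D3(BJ)/def2-SVP in the gas phase, energies are told in electronic energy and a barrier is measured from the separated molecules, save where something else is named. Your starting point is a barrier of 17.4 kcal/mol in electronic energy above the separated molecules at ωB97M-V/def2-TZVP//B3LYP-D3(BJ)/def2-SVP in the gas phase. What do you get with zero-point energy? The step shows a barrier of 19.8 kcal/mol in electronic energy with zero-point energy above the separated molecules at ωB97M-V/def2-TZVP//B3LYP-D3(BJ)/def2-SVP in the gas phase. Enthalpy comes next, and here the calculation has a barrier of 18.9 kcal/mol in enthalpy above the separated molecules at ωB97M-V/def2-TZVP//B3LYP-D3(BJ)/def2-SVP in the gas phase. The enthalpy of activation is the heat taken up at constant pressure in going from the separated molecules to the saddle point.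

And free energy? You meet a barrier of 33.4 kcal/mol in free energy (harmonic, 1 atm) above the separated molecules at ωB97M-V/def2-TZVP//B3LYP-D3(BJ)/def2-SVP in the gas phase. How do the low modes enter? With Grimme's treatment the step has a barrier of 34.0 kcal/mol in free energy (low modes after Grimme, 1 atm) above the separated molecules at ωB97M-V/def2-TZVP//B3LYP-D3(BJ)/def2-SVP in the gas phase. Now change the standard state. You read a barrier of 31.5 kcal/mol in free energy (harmonic, 1 M) above the separated molecules at ωB97M-V/def2-TZVP//B3LYP-D3(BJ)/def2-SVP in the gas phase. Its partner with the low modes treated after Grimme is a barrier of 32.1 kcal/mol in free energy (low modes after Grimme, 1 M) above the separated molecules at ωB97M-V/def2-TZVP//B3LYP-D3(BJ)/def2-SVP in the gas phase.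

Now go back to electronic energy, keep the same geometries and change the level alone. The barrier in electronic energy above the separated molecules in the gas phase, always with the saddle point and the minima on both sides as optimised at B3LYP-D3(BJ)/def2-SVP, comes to 12.9 kcal/mol at B3LYP-D3(BJ)/def2-SVP, 12.4 kcal/mol at B3LYP-D3(BJ)/6-31G(d), 15.1 kcal/mol at M06-2X/6-31G(d), 15.6 kcal/mol at ωB97X-D/def2-SVP and 17.4 kcal/mol at ωB97M-V/def2-TZVP. How does each of these stand against the level of the geometry itself? In electronic energy in the gas phase, the change from B3LYP-D3(BJ)/def2-SVP to B3LYP-D3(BJ)/6-31G(d)//B3LYP-D3(BJ)/def2-SVP moves the barrier, counted from the separated molecules, by 0.5 kcal/mol: the two values count as about the same. Next, in electronic energy in the gas phase, the change from B3LYP-D3(BJ)/def2-SVP to M06-2X/6-31G(d)//B3LYP-D3(BJ)/def2-SVP raises the barrier, counted from the separated molecules, by 2.2 kcal/mol. And in electronic energy in the gas phase, the change from B3LYP-D3(BJ)/def2-SVP to ωB97X-D/def2-SVP//B3LYP-D3(BJ)/def2-SVP raises the barrier, counted from the separated molecules, by 2.7 kcal/mol.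

Where does the path end? It ends in the product `C[C@@:5]12[CH:7]=[CH:3][C@@H:9](C1)[C@@H:4](Cc1ncco1)[O:2]2`, where C5, O2, C4, C9, C3 and C7 stand in one six-membered ring. The step has a reaction energy that comes to -0.1 kcal/mol in electronic energy between the minima at the two ends of the path at B3LYP-D3(BJ)/def2-SVP in the gas phase. It also has a reaction energy that comes to -5.5 kcal/mol in electronic energy between the minima at the two ends of the path at ωB97M-V/def2-TZVP//B3LYP-D3(BJ)/def2-SVP in the gas phase.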